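The question is which bonds change in this step and what barrier the calculation gives for it. As drawn, `C[C:3](C)=[N+:8](C(F)F)[B-:6](F)(F)[CH2:5][CH:1]=[CH2:4]>>C[C:3](C)([CH2:4][CH:1]=[CH2:5])[N:8](C(F)F)[B:6](F)F` has two methyl groups on the imine carbon C3 and a difluoromethyl group on N8, and the boron B6 next to N8 carries two fluorine atoms and the allyl chain. As drawn, from left to right, this step is a transfer of the allyl group from boron to the imine carbon within the adduct of an allylborane with an imine, over a ring of six, giving an aminoborane. The reactant carries a formal positive charge on N8 and a formal negative charge on B6, with N8 joined to C3 by a double bond and to B6 by a single bond. In the allyl chain, the methylene C5 is bonded to B6, the methine C1 stands in the middle, and the methylene end C4 is joined to C1 by a double bond. One bond forms, C4-C3, and one breaks, C5-B6. C1-C5 rises to a double bond, while C4-C1 drops to a single bond. N8-C3 drops to a single bond as well. The product has no formal charges, and B6 there has three neighbours, the two fluorine atoms and N8. The structures are the gas-phase ones throughout, and a solvent model is laid on them in single-point calculations; one level serves throughout, B3LYP-D3(BJ)/def2-SVP, and the energies are electronic; each barrier stands above the reactant at its lowest located minimum. The path computed for this step runs through the boat saddle point. For this step the calculation gives a barrier of 13.5 kcal/mol in the gas phase and of 15.2 kcal/mol in a conductor-like polarizable continuum model of toluene: the change of medium shifts the barrier by +1.7 kcal/mol. Taking the 81 counted steps of the class together, the median of the shifts is +1.2 kcal/mol, and +0.5 kcal/mol to +1.8 kcal/mol is the span of eight in ten; this step, itself counted, lies within that span. Should a further step of the class come up, the class's rule gives that step's barrier in the conductor-like model of toluene as the one in the gas phase plus 1.2 kcal/mol; the margin on that is 0.7 kcal/mol, the farthest that the span runs from its median; that margin is on the change of medium alone; with 0.7 kcal/mol of margin on 1.2 kcal/mol, eight cases of ten share the sign of the shift, while its size runs from +0.5 kcal/mol to +1.8 kcal/mol. On the present step 13.5 kcal/mol plus 1.2 kcal/mol comes out at 14.7 kcal/mol; the barrier computed in the conductor-like model of toluene is 15.2 kcal/mol; the gap, 0.5 kcal/mol, lies inside the margin; had nothing been added, 1.7 kcal/mol would lie between the two.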